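`O=[N+]([O-])c1ccc(-c2ccc(-[c:9]3[o:7][c:1](=O)[s:8][n:2]3)s2)cc1`

Question: how high is the barrier of the step below, and what does each way of quoting that barrier give?

Answer: the reactant has a five-membered ring. C9 carries a thiophene ring, and the other side of that thiophene carries a nitrophenyl group. C9 is also bonded to O7 and N2. C1 stands between O7 and S8 and bears an exocyclic carbonyl oxygen, and N2 is bonded to S8.

The step as drawn is `O=[N+]([O-])c1ccc(-c2ccc(-[c:9]3[o:7][c:1](=O)[s:8][n:2]3)s2)cc1>>O=[C:1]=[O:7].O=[N+]([O-])c1ccc(-c2ccc([C:9]#[N+:2][S-:8])s2)cc1`.

The step drawn here, read from left to right, is a loss of carbon dioxide from a 1,3,4-oxathiazol-2-one to a nitrile sulfide.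

Two bonds break, C9-O7 and S8-C1. C1 leaves with both oxygens as carbon dioxide, while C9, N2 and S8 stay on the thiophene.

The forecaster reasoned that the two carbon-oxygen double bonds of carbon dioxide and the new carbon-nitrogen triple bond would favour the step. It expected the loss of two sigma bonds and a fragile nitrogen-sulfur linkage to weigh against them. The forecaster judged that these terms would nearly cancel in electronic energy and leave the step uphill. The forecaster thought that the stretching of the two ring bonds would govern the barrier. It expected the conjugated substituent on C9 to stabilize the developing dipole. The remote nitro group should help the transition state slightly.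

Unless something else is named, an energy here is an electronic energy at ωB97M-V/def2-TZVP on geometries from B3LYP-D3(BJ)/def2-SVP in the gas phase, and a barrier is counted from the reactant at its lowest located minimum.

For the bare electronic energy, the calculation arrives at a barrier of 42.9 kcal/mol in electronic energy above the reactant at its lowest located minimum at ωB97M-V/def2-TZVP//B3LYP-D3(BJ)/def2-SVP in the gas phase.

The blind forecast of 31.0 kcal/mol for the barrier in electronic energy above the reactant at its lowest located minimum at ωB97M-V/def2-TZVP//B3LYP-D3(BJ)/def2-SVP in the gas phase came out 11.9 kcal/mol too low.

Zero-point energy is the next term to include, and the step then shows a barrier of 40.8 kcal/mol in electronic energy with zero-point energy above the reactant at its lowest located minimum at ωB97M-V/def2-TZVP//B3LYP-D3(BJ)/def2-SVP in the gas phase. Enthalpy comes next, with a barrier of 41.3 kcal/mol in enthalpy above the reactant at its lowest located minimum at ωB97M-V/def2-TZVP//B3LYP-D3(BJ)/def2-SVP in the gas phase. The harmonic treatment of free energy brings a barrier of 39.4 kcal/mol in free energy (harmonic, 1 atm) above the reactant at its lowest located minimum at ωB97M-V/def2-TZVP//B3LYP-D3(BJ)/def2-SVP in the gas phase.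

The treatment of low modes after Grimme gives each vibration an entropy between that of a harmonic oscillator and that of a free rotor, closer to the rotor the softer the vibration, while zero-point energy and enthalpy stay harmonic. This treatment brings a barrier of 39.9 kcal/mol in free energy (low modes after Grimme, 1 atm) above the reactant at its lowest located minimum at ωB97M-V/def2-TZVP//B3LYP-D3(BJ)/def2-SVP in the gas phase.

The standard state is the remaining choice. The harmonic route then has a barrier of 39.4 kcal/mol in free energy (harmonic, 1 M) above the reactant at its lowest located minimum at ωB97M-V/def2-TZVP//B3LYP-D3(BJ)/def2-SVP in the gas phase. The Grimme route has a barrier of 39.9 kcal/mol in free energy (low modes after Grimme, 1 M) above the reactant at its lowest located minimum at ωB97M-V/def2-TZVP//B3LYP-D3(BJ)/def2-SVP in the gas phase.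

Where does the step lead? The path has a reaction energy in electronic energy between the minima at the two ends of the path at ωB97M-V/def2-TZVP//B3LYP-D3(BJ)/def2-SVP in the gas phase that comes to 18.3 kcal/mol. It also has a reaction energy in electronic energy between the minima at the two ends of the path at B3LYP-D3(BJ)/def2-SVP in the gas phase that comes to 7.7 kcal/mol. The separated species show a reaction energy in electronic energy between the separate, relaxed molecules of the two sides at ωB97M-V/def2-TZVP//B3LYP-D3(BJ)/def2-SVP in the gas phase that comes to 22.6 kcal/mol.

The blind forecast of 8.0 kcal/mol for the reaction energy in electronic energy between the separate, relaxed molecules of the two sides at ωB97M-V/def2-TZVP//B3LYP-D3(BJ)/def2-SVP in the gas phase came out 14.6 kcal/mol too low.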